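How high is the barrier of this step, `C=[C:4]=[O:2].CO[C:7](C)=[C:1]=O>>C=[C:4]1[O:2][C:1](=O)[C@:7]1(C)OC`, and how much does that number differ from level to level?

Good question, so let us go slowly and begin with the drawing. C4 carries a methylene end and a double bond to O2. C7 carries a methoxy group and a methyl group, and it is doubly bonded to C1. C1 carries a further oxygen.

On the right, the methylene end stays on C4, and the methoxy and methyl groups stay on C7. C1 keeps its further oxygen as a carbonyl oxygen. The new bond C7-C4 forms, and the new bond C1-O2 forms. C7-C1 drops to a single bond, and C4-O2 drops to a single bond. The product as drawn holds a four-membered ring of C4, O2, C1 and C7.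

As drawn, from left to right, this step is a [2+2] cycloaddition of two ketenes to a 4-alkylidene beta-lactone (the diketene type).

The saddle point and the minima on both sides were optimised at B3LYP-D3(BJ)/def2-SVP. Every other level below is a single point on those geometries. So two questions are open. How high is the saddle point above the two molecules, and what does the reaction energy come to? And how far do those numbers differ from one level to the next?

Unless something else is named, an energy here is an electronic energy at B3LYP-D3(BJ)/def2-SVP in the gas phase, and a barrier is counted from the separated molecules.

For the step itself the calculation finds a 12.1 kcal/mol barrier in electronic energy above the separated molecules at B3LYP-D3(BJ)/def2-SVP in the gas phase. Across the whole step stands a reaction energy in electronic energy between the separate, relaxed molecules of the two sides at B3LYP-D3(BJ)/def2-SVP in the gas phase that comes to -37.8 kcal/mol.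

Now take the next level, B3LYP/def2-SVP. Here the step has an 18.2 kcal/mol barrier in electronic energy above the separated molecules at B3LYP/def2-SVP//B3LYP-D3(BJ)/def2-SVP in the gas phase. Beside it stands a reaction energy in electronic energy between the separate, relaxed molecules of the two sides at B3LYP/def2-SVP//B3LYP-D3(BJ)/def2-SVP in the gas phase that comes to -32.9 kcal/mol. Going from B3LYP-D3(BJ)/def2-SVP to B3LYP/def2-SVP//B3LYP-D3(BJ)/def2-SVP, in electronic energy in the gas phase, raises the barrier, counted from the separated molecules, by 6.1 kcal/mol.

Next, keep the functional of the geometry's level and change the basis set, which brings us to B3LYP-D3(BJ)/def2-TZVP. The step now has a 14.8 kcal/mol barrier in electronic energy above the separated molecules at B3LYP-D3(BJ)/def2-TZVP//B3LYP-D3(BJ)/def2-SVP in the gas phase. With it comes a reaction energy in electronic energy between the separate, relaxed molecules of the two sides at B3LYP-D3(BJ)/def2-TZVP//B3LYP-D3(BJ)/def2-SVP in the gas phase that comes to -31.6 kcal/mol. Going from B3LYP-D3(BJ)/def2-SVP to B3LYP-D3(BJ)/def2-TZVP//B3LYP-D3(BJ)/def2-SVP, in electronic energy in the gas phase, raises the barrier, counted from the separated molecules, by 2.7 kcal/mol.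

Two levels with other functionals remain. Take M06-2X/6-311+G(d,p) next. The step has a 14.4 kcal/mol barrier in electronic energy above the separated molecules at M06-2X/6-311+G(d,p)//B3LYP-D3(BJ)/def2-SVP in the gas phase. Beside it stands a reaction energy in electronic energy between the separate, relaxed molecules of the two sides at M06-2X/6-311+G(d,p)//B3LYP-D3(BJ)/def2-SVP in the gas phase that comes to -37.3 kcal/mol. Going from B3LYP-D3(BJ)/def2-SVP to M06-2X/6-311+G(d,p)//B3LYP-D3(BJ)/def2-SVP, in electronic energy in the gas phase, raises the barrier, counted from the separated molecules, by 2.3 kcal/mol.

The remaining level is PBE0-D3(BJ)/def2-TZVP. The step has a 12.2 kcal/mol barrier in electronic energy above the separated molecules at PBE0-D3(BJ)/def2-TZVP//B3LYP-D3(BJ)/def2-SVP in the gas phase. With it comes a reaction energy in electronic energy between the separate, relaxed molecules of the two sides at PBE0-D3(BJ)/def2-TZVP//B3LYP-D3(BJ)/def2-SVP in the gas phase that comes to -40.5 kcal/mol. Going from B3LYP-D3(BJ)/def2-SVP to PBE0-D3(BJ)/def2-TZVP//B3LYP-D3(BJ)/def2-SVP, in electronic energy in the gas phase, moves the barrier, counted from the separated molecules, by 0.1 kcal/mol, which counts as about the same.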